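The forecaster could see the structures, the bonds that change, the level, the medium and what was asked. It could see no energy, no distance and no bond order from the calculation. The reaction as drawn is `c1(c(OC)cc(cc1OC)C(=O)c1nc2c(cccc2)[c:7](n1)[Cl:6])OC.c1cc[n-:9]n1>>c1(OC)c(c(OC)cc(c1)C(=O)c1nc2c(cccc2)[c:7](-[n:9]2nccc2)n1)OC.[Cl-:6]`. In kind, the step is an attack of an anionic nucleophile at an aromatic carbon that carries a halogen. The substrate carries two fused six-membered rings, one a benzene ring and the other a ring with two nitrogen atoms. C7 belongs to the ring with the nitrogens and is bonded to Cl6, to one ring nitrogen and to a carbon of the ring fusion. The carbon between the two ring nitrogens bears a ketone, and the ketone carbon also bears a phenyl ring with three methoxy groups. The pyrazolide is a five-membered ring with two adjacent nitrogen atoms, and its formal negative charge stands on N9. In the products N9 is bonded to C7 and Cl6 is a chloride ion. C7-N9 forms and C7-Cl6 breaks.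

From these structures the forecaster reasoned that C7 should be strongly activated. It expected both ring nitrogens to take up negative charge as the new bond formed. It expected the ketone to withdraw further density and, mistakenly, to delocalise charge onto its oxygen; the ketone stands meta to C7, so it withdraws inductively but cannot take up that charge by resonance. The forecaster judged the pyrazolide to be a good nucleophile but not a ferocious one. It reasoned that chloride should be a far more stable anion in the gas phase, so the step should be clearly exergonic. The highest point should be the approach of N9 to C7. Stabilisation banked by the ion against the ring would be partly paid back there. The forecaster then guessed one figure for the free energy barrier. The forecaster argued that a strong driving force should give an early transition state. N9 should stand short of a full bond to C7 there. C7-Cl6 should be stretched as C7 began to pyramidalise, and charge should flow into the ring.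

The structures and energies come from a neural network potential named OrbMol v2. The zero is the partners' complex, with gas-phase free energy (low modes treated after Grimme, at 298 K and 1 atm). Overall the step shows a reaction energy of -24.9 kcal/mol, from the first minimum to the last, with the products still together as one complex. For the height of the step the computation yields a 5.6 kcal/mol barrier. The blind forecast of 6.0 kcal/mol for the barrier lies 0.4 kcal/mol over the calculated value. GFN2-xTB yielded charges and Wiberg bond orders. The two changing bonds carry a bond order of 0.36 for C7-N9 in the transition structure and a bond order of 0.90 for C7-Cl6. Turning to distances, the computed structure has C7-N9 at 2.04 Å at the saddle. The forecast of 2.00 Å for C7-N9 is 0.04 Å shorter than the calculated value. This bond comes to a C7-N9 distance of 1.41 Å at the end of the path. The bond to chlorine then shows a C7-Cl6 separation of 1.74 Å at the reactant end and a C7-Cl6 distance of 1.78 Å at the saddle point. The forecast of 1.85 Å for C7-Cl6 is 0.07 Å longer than the calculated value. The start is one located arrangement of the partners, in one conformer, which need not be the lowest. The potential aims to copy ωB97M-V in def2-TZVPD. A fit to DFT on related steps lowered the energy of the saddle point by three tenths of a kcal/mol.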